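How far apart are the two computed barriers of `N[CH:8](O)[O:1][CH:6]=O>>N[C:8](O)=[O:1].O=[CH2:6]`, and what do I allow for on a next step of its kind?

Start with the bonds to make and break: C6-H8 forms, while C8-H8 and C6-O1 break. Sorted by what happens to the bonds, this step stands with steps that start from one molecule, from two public data sets, recomputed alike, in which likewise a carbon-hydrogen bond forms, a carbon-hydrogen bond breaks, a carbon-oxygen bond breaks and a carbon-oxygen single bond becomes a double bond. Of a structure only the changing bonds, and which of them have an atom in common, decide on membership; 9 non-hydrogen atoms is the largest member's size.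

Now let us read the reactant patiently. It is a single molecule, a formate ester. C8 carries four substituents: the nitrogen of an amino group, the oxygen of a hydroxyl group, H8 and O1. O1 is the ester oxygen, the link between C8 and C6. C6 is the formyl carbon: besides O1 it carries a hydrogen of its own and a doubly bonded oxygen. H8 is the one hydrogen on C8, and it passes to C6, the other carbon on O1. At the saddle point the reacting atoms C8, H8, C6 and O1 form a ring of four atoms. C8-O1 rises to a double bond, and one molecule becomes two. The new carbonyl group at C8 makes `N[C:8](=[O:1])O`, carbamic acid. The new C6-H8 bond gives C6 its second hydrogen and makes `C=O`, formaldehyde.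

Geometries from B3LYP-D3(BJ)/def2-SVP; on them electronic energies in the gas phase, barriers from the minimum at the reactant end of the path. At B3LYP-D3(BJ)/def2-SVP this step's barrier is 54.6 kcal/mol, at ωB97M-V/def2-TZVP 56.6 kcal/mol: a move by +2.0 kcal/mol. The 64 steps of its class computed alike show +2.5 kcal/mol in the median for that change, eight of ten between +1.3 kcal/mol and +4.9 kcal/mol: this step lies inside that span. Take the barrier at B3LYP-D3(BJ)/def2-SVP of a next step computed alike and add the median of its class; the barrier at ωB97M-V/def2-TZVP should lie within 2.4 kcal/mol of that: of the steps counted, eight of ten or more bear that out. If nothing is added, this step's barrier at B3LYP-D3(BJ)/def2-SVP is 2.0 kcal/mol off the one at ωB97M-V/def2-TZVP; adding the median gives 57.1 kcal/mol and leaves 0.5 kcal/mol: within the allowance. This step is one of the 64 steps counted.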